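Let us start with what stands on the board. `O=[N+]([O-])/[CH:5]=[CH:4]/[CH:9]=[CH2:6]` has a nitro group on C5, with C4 next to it, then C9, and a methylene end at C6. `CN(C)C(=O)C[CH:2]=[O:8]` is an aldehyde: C2 is doubly bonded to O8, and C2 also bears a methylene carbon that leads to the dimethylamide group. So the four-carbon chain offers us two different termini, one with the nitro group and one with hydrogens alone, and the aldehyde offers a carbon end and an oxygen end.

We can pair these ends in two ways, and each pairing closes a six-membered ring that contains O8. On the meta paths, written out as `O=[N+]([O-])/[CH:5]=[CH:4]/[CH:9]=[CH2:6].CN(C)C(=O)C[CH:2]=[O:8]>>CN(C)C(=O)C[C@H:2]1[CH2:6][CH:9]=[CH:4][C@@H:5]([N+](=O)[O-])[O:8]1`, C6-C2 forms and C5-O8 forms. On the ortho paths, written out as `O=[N+]([O-])/[CH:5]=[CH:4]/[CH:9]=[CH2:6].CN(C)C(=O)C[CH:2]=[O:8]>>CN(C)C(=O)C[C@@H:2]1[C@H:5]([N+](=O)[O-])[CH:4]=[CH:9][CH2:6][O:8]1`, C5-C2 forms and C6-O8 forms. In both pairings C2-O8, C4-C5 and C6-C9 drop to single bonds and C4-C9 rises to a double bond. Each pairing comes as an endo path and an exo path, with the same bonds and a different configuration in the product. That gives us four names on the board: endo meta, endo ortho, exo meta and exo ortho. On all four, the reacting atoms form a ring of six atoms at the transition state.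

Which of the four should have the lowest barrier? The forecaster reasoned that the nitro group would pull electron density out of the diene. It reasoned that the aldehyde oxygen would then be the nucleophilic end. It thought that the largest empty-orbital lobe would sit on C6. The forecaster expected that C5 would behave as the soft carbon end that pairs with C2. The forecaster judged that the ortho pairing would suit the polarization at both ends. The meta pairing would put the oxygen onto the carbon bearing the nitro group and should lie above the ortho pairing. The forecaster thought that the amide side chain would make contacts with the diene in the endo arrangement that exo would lose. The forecaster expected endo below exo in both pairings.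

On the barriers, here the level is ωB97M-V/def2-TZVP//B3LYP-D3(BJ)/def2-SVP in the gas phase, energies are told in electronic energy and a barrier is measured from the separated molecules, save where something else is named. The blind forecast that the barriers would rise in the order the endo ortho path, the exo ortho path, the endo meta path and the exo meta path does not hold: in rising order of the barrier in electronic energy above the separated molecules at ωB97M-V/def2-TZVP//B3LYP-D3(BJ)/def2-SVP in the gas phase: the exo ortho path, 20.5 kcal/mol; the endo ortho path, 22.1 kcal/mol; the exo meta path, 23.2 kcal/mol, and the endo meta path, 23.3 kcal/mol, about the same.

We now walk to the saddle points one path at a time, and one convention comes in here: the charges are IAO charges and the bond orders are of Wiberg's kind, in the IAO basis, at B3LYP-D3(BJ)/def2-SVP. In the calculation, the endo meta saddle point shows C6-C2 at 1.96 Å and C5-O8 at 2.05 Å at the transition state of the endo meta path. C6-C2 is further along than C5-O8 at the transition state of the endo meta path. The exo meta path has C6-C2 at 2.02 Å and C5-O8 at 1.99 Å at the transition state of the exo meta path. On the endo ortho path we read C5-C2 at 2.11 Å and C6-O8 at 1.92 Å at the transition state of the endo ortho path, and at the transition state of the endo ortho path, C6-O8 and C5-C2 are about equally far along. The exo ortho path has C5-C2 at 2.12 Å and C6-O8 at 1.95 Å at the transition state of the exo ortho path, and at the transition state of the exo ortho path, C5-C2 and C6-O8 are about equally far along. The transition state is central in all four paths.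

Let us set the ortho paths side by side. The exo ortho path is favoured over the endo ortho path, of the paths computed: the barrier in electronic energy above the separated molecules at ωB97M-V/def2-TZVP//B3LYP-D3(BJ)/def2-SVP in the gas phase of the exo ortho path lies 1.6 kcal/mol below that of the endo ortho path. Across the two exo paths, the barrier in electronic energy above the separated molecules at ωB97M-V/def2-TZVP//B3LYP-D3(BJ)/def2-SVP in the gas phase of the exo meta path lies 2.7 kcal/mol above that of the exo ortho path.

We turn to O8 at the four saddle points. The endo meta path has O8 with a charge of -0.46 e at the transition state of the endo meta path, and the exo meta path has O8 with a charge of -0.44 e at the transition state of the exo meta path. The endo ortho path has O8 with a charge of -0.41 e at the transition state of the endo ortho path, and the exo ortho path has O8 with a charge of -0.43 e at the transition state of the exo ortho path. Does the charge on O8 go along with the barrier?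

Among the four paths, in every pair that differs in both, the lower barrier in electronic energy above the separated molecules at ωB97M-V/def2-TZVP//B3LYP-D3(BJ)/def2-SVP in the gas phase goes with the less negative charge on O8 at the transition state; in two further pairs the barrier differs though that charge does not.

Now the reaction energies. In rising order of the reaction energy in electronic energy between the separate, relaxed molecules of the two sides at ωB97M-V/def2-TZVP//B3LYP-D3(BJ)/def2-SVP in the gas phase: the exo meta path, -33.3 kcal/mol; the endo meta path, -31.6 kcal/mol; the endo ortho path, -30.5 kcal/mol; the exo ortho path, -28.8 kcal/mol. Does the reaction energy go along with the barrier here?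

Among the four paths, in every pair that differs in both, the lower barrier in electronic energy above the separated molecules at ωB97M-V/def2-TZVP//B3LYP-D3(BJ)/def2-SVP in the gas phase goes with the higher reaction energy between the separate, relaxed molecules of the two sides.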